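`C/[N:2]=[O+:6]/[CH2-:1].N[C:8](=O)[CH3:3]`

Start with the bonds. C1-C3 forms, N2-C8 forms, C3-C8 breaks, and N2-O6 drops from a double to a single bond. That is the whole bookkeeping of the drawn structures, and you can read it off before any energy is mentioned.

Who are the two molecules? One is `C/[N:2]=[O+:6]/[CH2-:1]`: a methylene end C1 with a formal negative charge, joined to O6, which bears the formal positive charge and is double-bonded to N2; N2 also holds a methyl group. The other is `N[C:8](=O)[CH3:3]`, in which the carbonyl carbon C8 holds the methyl carbon C3 and an amino group.

Now follow the atoms into the product `C[N:2]([O:6][CH2:1][CH3:3])[C:8](N)=O`. The methyl carbon C3 has left the carbonyl carbon and sits on C1, so an ethyl group hangs on O6. The carbonyl carbon C8, still with its amino group, is now attached to N2. In effect, the chain C1, O6, N2 has been inserted between C3 and C8, all in the same step.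

How high is the saddle point for such an exchange? You need a convention before any number: energies are given in electronic energy at B3LYP-D3(BJ)/def2-SVP in the gas phase, unless something else is named, and a barrier is counted from the separated molecules. The geometries were optimised at B3LYP-D3(BJ)/def2-SVP, and there the climb comes out as a barrier of 35.8 kcal/mol in electronic energy above the separated molecules at B3LYP-D3(BJ)/def2-SVP in the gas phase.

What happens to this number at the other levels, taken as single points? Take the closest relative by name to begin with, which yields a barrier of 42.7 kcal/mol in electronic energy above the separated molecules at B3LYP/def2-SVP//B3LYP-D3(BJ)/def2-SVP in the gas phase. Set against the geometry's own level, in electronic energy in the gas phase, the change from B3LYP-D3(BJ)/def2-SVP to B3LYP/def2-SVP//B3LYP-D3(BJ)/def2-SVP raises the barrier, counted from the separated molecules, by 6.9 kcal/mol.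

Next, what does the level with the triple-zeta basis set say? Here you find a barrier of 35.1 kcal/mol in electronic energy above the separated molecules at M06-2X/def2-TZVP//B3LYP-D3(BJ)/def2-SVP in the gas phase. As for the difference, in electronic energy in the gas phase, the change from B3LYP-D3(BJ)/def2-SVP to M06-2X/def2-TZVP//B3LYP-D3(BJ)/def2-SVP moves the barrier, counted from the separated molecules, by 0.7 kcal/mol, which counts as about the same.

One level remains, and for it the computed value is a barrier of 35.2 kcal/mol in electronic energy above the separated molecules at ωB97M-V/def2-TZVP//B3LYP-D3(BJ)/def2-SVP in the gas phase. Against the starting level, in electronic energy in the gas phase, the change from B3LYP-D3(BJ)/def2-SVP to ωB97M-V/def2-TZVP//B3LYP-D3(BJ)/def2-SVP moves the barrier, counted from the separated molecules, by 0.6 kcal/mol, which counts as about the same.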